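Student: How high is the barrier of this step, when one saddle point can be quoted as several numbers?

Tutor: Start from the drawing, `CC[C:4](=[C:7]=[O:1])[C:2](C)=[O:6].[CH2:10]=[O:8]>>CC[C:4]1=[C:2](C)[O:6][CH2:10][O:8][C:7]1=[O:1]`. C4 carries an ethyl group and is double-bonded to the ketene carbon C7, which holds O1. The acetyl carbon C2 sits next to C4 and bears a methyl group and O6. Formaldehyde brings C10 and O8. Two bonds form, O6-C10 and C7-O8. C2-C4 rises to a double bond, while C4-C7, O6-C2 and C10-O8 each drop to a single bond. The drawn product holds a ring of six members. The step drawn here, read from left to right, is a [4+2] cycloaddition of an alpha-oxoketene with a carbonyl compound to a 1,3-dioxin-4-one.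

From the structures alone, what should the two energies be? The forecaster reasoned that the ketene carbon C7 was strongly electrophilic and open to attack by O8. It reasoned that O6 would attack the electrophilic carbon C10. The forecaster thought that lone pairs on O6 and O8 and an in-plane pi bond at C7 would spare the approach any twisted geometry. It expected the ethyl and methyl groups to stay spectators. The forecaster judged that this good electronic match would keep the barrier down. The forecaster reasoned that two strong sigma bonds to oxygen would replace the cumulated ketene pi bond and the formaldehyde pi bond. It expected ester and enol-ether conjugation in the product to outweigh the lost conjugation of the ketene. It concluded that the step would be clearly downhill.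

Now for the calculation. What follows is electronic energy at ωB97M-V/def2-TZVP on geometries from B3LYP-D3(BJ)/def2-SVP in the gas phase wherever nothing else is named, with each barrier counted from the separated molecules. The calculation finds a 6.7 kcal/mol barrier in electronic energy above the separated molecules at ωB97M-V/def2-TZVP//B3LYP-D3(BJ)/def2-SVP in the gas phase. For that height, the blind forecast of 9.0 kcal/mol for the barrier in electronic energy above the separated molecules at ωB97M-V/def2-TZVP//B3LYP-D3(BJ)/def2-SVP in the gas phase lies 2.3 kcal/mol over the calculated value.

Now go through the kinds of energy. Zero-point energy is the energy of vibration that a molecule keeps even in its lowest state. With that term the step shows a 9.1 kcal/mol barrier in electronic energy with zero-point energy above the separated molecules at ωB97M-V/def2-TZVP//B3LYP-D3(BJ)/def2-SVP in the gas phase. Enthalpy comes next, with a 7.9 kcal/mol barrier in enthalpy above the separated molecules at ωB97M-V/def2-TZVP//B3LYP-D3(BJ)/def2-SVP in the gas phase. Free energy in the harmonic treatment gives a 21.2 kcal/mol barrier in free energy (harmonic, 1 atm) above the separated molecules at ωB97M-V/def2-TZVP//B3LYP-D3(BJ)/def2-SVP in the gas phase. Low modes after Grimme give a 21.0 kcal/mol barrier in free energy (low modes after Grimme, 1 atm) above the separated molecules at ωB97M-V/def2-TZVP//B3LYP-D3(BJ)/def2-SVP in the gas phase. Moving that treatment to the other standard state gives a 19.1 kcal/mol barrier in free energy (low modes after Grimme, 1 M) above the separated molecules at ωB97M-V/def2-TZVP//B3LYP-D3(BJ)/def2-SVP in the gas phase.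

All of these count from the separated molecules. The two partners also form a complex, and that complex is a second zero. Counted from the complex, the step has a 9.9 kcal/mol barrier in electronic energy above the complex of the two partners at ωB97M-V/def2-TZVP//B3LYP-D3(BJ)/def2-SVP in the gas phase. In free energy with low modes after Grimme, the complex gives a 12.9 kcal/mol barrier in free energy (low modes after Grimme, 1 atm) above the complex of the two partners at ωB97M-V/def2-TZVP//B3LYP-D3(BJ)/def2-SVP in the gas phase.

Next comes the distance between the two zeros. Counted from the complex of the two partners the barrier in electronic energy at B3LYP-D3(BJ)/def2-SVP in the gas phase is 4.1 kcal/mol higher than counted from the separated molecules. The depth of the complex is no sharp number here: in a double-zeta basis close partners borrow each other's basis functions, and that lowers both the complex and the transition state by a few kcal/mol against the separated molecules.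

Last, where does the step lead? It has a -32.5 kcal/mol reaction energy in electronic energy between the minima at the two ends of the path at ωB97M-V/def2-TZVP//B3LYP-D3(BJ)/def2-SVP in the gas phase. It also has a -36.1 kcal/mol reaction energy in electronic energy between the separate, relaxed molecules of the two sides at ωB97M-V/def2-TZVP//B3LYP-D3(BJ)/def2-SVP in the gas phase. The blind forecast of -28.0 kcal/mol for the reaction energy in electronic energy between the separate, relaxed molecules of the two sides at ωB97M-V/def2-TZVP//B3LYP-D3(BJ)/def2-SVP in the gas phase lies 8.1 kcal/mol over the calculated value.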